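How high is the barrier of this rearrangement, and what does "the barrier" mean here?

Let us begin with the drawing: `C[N+:8](C)(C)[N-:2][C:9](=[O:6])[c:5]1cccc(F)c1>>C[N:8](C)C.Fc1ccc[c:5]([N:2]=[C:9]=[O:6])c1`. N2 carries a formal negative charge and is bonded to N8, which bears three methyl groups and a formal positive charge. C9 is a carbonyl carbon, double-bonded to O6, and it holds N2 on one side and C5 on the other. C5 belongs to a six-membered ring with a fluorine meta to it.

The step drawn here, read from left to right, is a Curtius-type rearrangement of an N-acyl aminimide, the carbon group passing from the acyl carbon to nitrogen as the tertiary amine leaves.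

As drawn, C5-N2 forms, C5-C9 breaks and N2-N8 breaks, and C9-N2 rises to a double bond.

From the structures alone, one would expect the aryl group to migrate well. The forecaster reasoned that the meta fluorine should hinder this slightly. It reasoned that trimethylamine should be a good leaving group, and that the loss of the formal charges should keep the climb down. The forecaster thought that three bonds changing in one motion would still demand much reorganisation. For the whole step, the forecaster reasoned that a weak nitrogen-nitrogen bond in a charge-separated reactant would give way to a very stable isocyanate and a free amine. It expected a clear fall in electronic energy.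

Now we need a convention. What follows is electronic energy at ωB97M-V/def2-TZVP on geometries from B3LYP-D3(BJ)/def2-SVP in the gas phase wherever nothing else is named, with each barrier counted from the reactant at its lowest located minimum.

For the climb itself, the calculation gives a barrier in electronic energy above the reactant at its lowest located minimum at ωB97M-V/def2-TZVP//B3LYP-D3(BJ)/def2-SVP in the gas phase that comes to 39.6 kcal/mol. The blind forecast of 34.0 kcal/mol for the barrier in electronic energy above the reactant at its lowest located minimum at ωB97M-V/def2-TZVP//B3LYP-D3(BJ)/def2-SVP in the gas phase lies 5.6 kcal/mol under the calculated value.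

Next comes the level of theory, with the structures left as they are. With the saddle point and the minima on both sides kept as optimised at B3LYP-D3(BJ)/def2-SVP, the barrier in electronic energy above the reactant at its lowest located minimum in the gas phase comes to 35.9 kcal/mol at B3LYP-D3(BJ)/def2-SVP, 39.6 kcal/mol at PBE0-D3(BJ)/def2-SVP, 41.3 kcal/mol at ωB97X-D/def2-SVP, 37.8 kcal/mol at ωB97X-D/def2-TZVP and 39.6 kcal/mol at ωB97M-V/def2-TZVP.

Each of these can also be set against the level of the geometry. In electronic energy in the gas phase, the change from B3LYP-D3(BJ)/def2-SVP to PBE0-D3(BJ)/def2-SVP//B3LYP-D3(BJ)/def2-SVP raises the barrier, counted from the reactant at its lowest located minimum, by 3.7 kcal/mol. On the second comparison, in electronic energy in the gas phase, the change from B3LYP-D3(BJ)/def2-SVP to ωB97X-D/def2-SVP//B3LYP-D3(BJ)/def2-SVP raises the barrier, counted from the reactant at its lowest located minimum, by 5.4 kcal/mol. In electronic energy in the gas phase, the change from B3LYP-D3(BJ)/def2-SVP to ωB97X-D/def2-TZVP//B3LYP-D3(BJ)/def2-SVP raises the barrier, counted from the reactant at its lowest located minimum, by 1.9 kcal/mol.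

That leaves where the step leads. The path ends with a reaction energy in electronic energy between the minima at the two ends of the path at ωB97M-V/def2-TZVP//B3LYP-D3(BJ)/def2-SVP in the gas phase that comes to -21.9 kcal/mol. The geometry's level has a reaction energy in electronic energy between the minima at the two ends of the path at B3LYP-D3(BJ)/def2-SVP in the gas phase that comes to -26.8 kcal/mol. The step also shows a reaction energy in electronic energy between the separate, relaxed molecules of the two sides at ωB97M-V/def2-TZVP//B3LYP-D3(BJ)/def2-SVP in the gas phase that comes to -14.6 kcal/mol. The blind forecast of -24.0 kcal/mol for the reaction energy in electronic energy between the separate, relaxed molecules of the two sides at ωB97M-V/def2-TZVP//B3LYP-D3(BJ)/def2-SVP in the gas phase lies 9.4 kcal/mol under the calculated value.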